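Which bonds are made and broken, label by label, in `C=C(/[CH:2]=[CH:7]\O)[NH:4]C>>C=C1[CH-:2][C@@H:7](O)[N@@H+:4]1C`?

The class of this step gathers steps that start from one molecule, drawn from a public data set and recomputed at one level, in each of which, as here, a carbon-nitrogen bond forms and a carbon-carbon double bond becomes a single bond.

The class takes in which changing bonds share an atom and leaves out all else in a structure; in size the members go up to 10 non-hydrogen atoms.

N4-C7 is the bond to be made, and C7-C2 drops to a single bond. No bond on the drawing breaks.

What is the starting molecule? It is one open chain. At its centre stands an unlabelled carbon, joined to a methylene end by a double bond and to C2 and N4 by single bonds. C2 bears one hydrogen and is double-bonded to C7, which bears a hydroxyl group and one hydrogen.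

What sits at the nitrogen? N4 is an amine nitrogen with a methyl group and one hydrogen, and its third bond runs to the unlabelled carbon.

What is new in the product? A ring of four atoms closes: N4, C7, C2 and the unlabelled carbon, with the methylene end outside the ring. N4 now bears a formal positive charge. C2 bears a formal negative charge. C7 is a saturated carbon with its hydroxyl group and hydrogen, and both C7 and N4 are drawn as stereocentres.

Measured from the minimum at the reactant end of the path, the two barriers share one level, B3LYP-D3(BJ)/def2-SVP in the gas phase, which also gave geometries and harmonic frequencies; in this class one molecule passes through the saddle point.

The energy that vibrations keep at absolute zero, the zero-point energy, differs between starting point and saddle point: that difference is added to the electronic barrier.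

-2.4 kcal/mol: that is the correction of this step, whose barrier is 64.2 kcal/mol in electronic energy and 61.8 kcal/mol with zero-point energy.

Among 77 steps of this class the correction runs from -2.7 kcal/mol to -1.3 kcal/mol in four cases of five, with -2.0 kcal/mol as its median; the step told here lies inside that range.

With only the electronic barrier of a further step in hand: take off 2.0 kcal/mol, keep 0.7 kcal/mol as margin; at least four of five counted steps lay inside.

64.2 kcal/mol less 2.0 kcal/mol leaves 62.2 kcal/mol; computed: 61.8 kcal/mol; the gap, 0.4 kcal/mol, lies inside the margin.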